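`c1ccc(C/[CH:2]=[CH:3]\[O:1][CH2:9][C:4]#[CH:7])cc1`

A ring of six atoms carries the bond changes of this step, O1, C3, C2, C7, C4 and C9, in the reaction `c1ccc(C/[CH:2]=[CH:3]\[O:1][CH2:9][C:4]#[CH:7])cc1>>c1ccc(C[C@@H:2]([CH:7]=[C:4]=[CH2:9])[CH:3]=[O:1])cc1`. Reading round that ring in the reactant, O1 is bound to C3 and to C9, C3 is double-bonded to C2, C9 is joined to C4, and C4 is triple-bonded to C7. C2 carries the benzyl group, and C7 is the alkyne end that bears a hydrogen. The one gap in the ring lies between C2 and C7. C2-C7 forms and O1-C9 breaks. The other bonds of the ring answer to this: C3-O1 rises to a double bond, C2-C3 drops to a single bond, C9-C4 rises to a double bond, and C4-C7 drops from a triple to a double bond. The product thus has an aldehyde made of C3 and O1, and an allene that runs C7, C4, C9. C2 now holds three carbon substituents: the benzyl group, the aldehyde carbon C3 and the allene carbon C7.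

The step drawn here, read from left to right, is a propargyl Claisen-type [3,3]-sigmatropic rearrangement to an allene.

How high is the saddle point between these two structures? From which point is the barrier counted, and how far does its value move with the level of theory? The level is ωB97M-V/def2-TZVP//B3LYP-D3(BJ)/def2-SVP in the gas phase and the energies are given in electronic energy, unless something else is named; a barrier is counted from the reactant at its lowest located minimum. The climb to the saddle point comes out as a barrier of 31.8 kcal/mol in electronic energy above the reactant at its lowest located minimum at ωB97M-V/def2-TZVP//B3LYP-D3(BJ)/def2-SVP in the gas phase.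

The minimum at the reactant end of the path is a starting point of its own. Counting from that minimum, the calculation arrives at a barrier of 31.8 kcal/mol in electronic energy above the minimum at the reactant end of the path at ωB97M-V/def2-TZVP//B3LYP-D3(BJ)/def2-SVP in the gas phase.

What happens when the geometries stay as they are and the energy alone is taken at other levels? The barrier in electronic energy above the reactant at its lowest located minimum in the gas phase, always with the saddle point and the minima on both sides as optimised at B3LYP-D3(BJ)/def2-SVP, comes to 27.4 kcal/mol at B3LYP-D3(BJ)/def2-SVP, 31.5 kcal/mol at M06-2X/6-31G(d), 31.6 kcal/mol at ωB97X-D/6-311+G(d,p) and 31.8 kcal/mol at ωB97M-V/def2-TZVP. Each of two levels can also be held against the level of the geometries. Set against B3LYP-D3(BJ)/def2-SVP, M06-2X/6-31G(d)//B3LYP-D3(BJ)/def2-SVP raises the barrier, counted from the reactant at its lowest located minimum, by 4.1 kcal/mol, both in electronic energy in the gas phase. In the same comparison, set against B3LYP-D3(BJ)/def2-SVP, ωB97X-D/6-311+G(d,p)//B3LYP-D3(BJ)/def2-SVP raises the barrier, counted from the reactant at its lowest located minimum, by 4.2 kcal/mol, both in electronic energy in the gas phase.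

Where does the step lead? The path ends with a -24.3 kcal/mol reaction energy in electronic energy between the minima at the two ends of the path at B3LYP-D3(BJ)/def2-SVP in the gas phase. The step has a -23.0 kcal/mol reaction energy in electronic energy between the minima at the two ends of the path at ωB97M-V/def2-TZVP//B3LYP-D3(BJ)/def2-SVP in the gas phase.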